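Start with the groups you can read off this drawing, `N#C[C:2]1=[C:7](c2cccc(F)c2)[C@H:8]2O[C@@H:5]1[CH:6]=[CH:3]2>>N#C[c:2]1[c:7](-c2cccc(F)c2)[cH:8]o[cH:5]1.[CH:3]#[CH:6]`: a cyano group stands on C2 and a fluorophenyl group on C7, with the fluorine meta to the link.

The step drawn here, read from left to right, is a retro-Diels-Alder loss of an alkyne from a 7-oxanorbornadiene to a furan.

What is the reactant, then? It is a bicyclic molecule: a six-membered carbon ring spanned by a single oxygen bridge. Where are the reacting atoms? C8 and C5 are the two bridgehead carbons, and each of them carries one hydrogen and the bridging oxygen. C7 is bonded to C8, and C2 is bonded to C5, which puts both substituted alkene carbons right beside the bridgeheads: the fluorophenyl group next to C8, the cyano group next to C5. Between those two alkene carbons, C7-C2 is drawn as a double bond. The other arm of the bicycle runs from C8 through C3 and C6 to C5; C3 and C6 share a double bond and carry one hydrogen each, with no substituent.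

Which bonds are gone on the product side? Two break: C8-C3 and C5-C6. Which are new? No pair of atoms is joined in the products that was unjoined in the reactant. You have two molecules on that side. One is the furan `N#C[c:2]1[cH:5]o[cH:8][c:7]1-c1cccc(F)c1`, whose five-membered ring contains the oxygen and C8, C7, C2 and C5, with C8-C7, C7-C2 and C2-C5 as its ring bonds. The other is acetylene, `[CH:3]#[CH:6]`, in which C6-C3 is drawn as a triple bond.

Only the level of the energy changes: the geometries are those of B3LYP-D3(BJ)/def2-SVP; the energies are electronic, in the gas phase; reaction energies are differences between the separate, relaxed molecules of the two sides.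

The reaction energy of this step is 19.5 kcal/mol at B3LYP-D3(BJ)/def2-SVP, 15.1 kcal/mol at B3LYP-D3(BJ)/def2-TZVP: a shift of -4.4 kcal/mol.

Among the 242 steps counted for this class, the shift has its median at -4.5 kcal/mol; -6.1 kcal/mol to -3.8 kcal/mol holds eight of ten; this step, one of those counted, lies inside that span.

Given a further step of the class, the estimate of the reaction energy at B3LYP-D3(BJ)/def2-TZVP is the value at B3LYP-D3(BJ)/def2-SVP less 4.5 kcal/mol, with a margin of 1.6 kcal/mol, that span's farthest reach from its median; that margin is on the change of level alone.

This step by the rule: 19.5 kcal/mol less 4.5 kcal/mol comes to 15.0 kcal/mol; at B3LYP-D3(BJ)/def2-TZVP the calculation gives 15.1 kcal/mol; the difference, 0.1 kcal/mol, is inside the margin.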